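`O=[N+]([O-])[C@H]1[C@H](C(F)(F)F)[C@@H:7]2[C:2](=O)[O:5][C@H:9]1[CH:4]=[CH:3]2`

A trifluoromethyl group sits on the ring carbon next to C7, and a nitro group on the ring carbon next to C9, in the step drawn as `O=[N+]([O-])[C@H]1[C@H](C(F)(F)F)[C@@H:7]2[C:2](=O)[O:5][C@H:9]1[CH:4]=[CH:3]2>>O=[C:2]=[O:5].O=[N+]([O-])[C@H]1[C@H](C(F)(F)F)[CH:7]=[CH:3][CH:4]=[CH:9]1`.

The step drawn here, read from left to right, is a retro-Diels-Alder loss of carbon dioxide from the bicyclic adduct of a 2-pyrone and an alkene.

What is the reactant? In `O=[C:2]1[O:5][C@H:9]2[CH:4]=[CH:3][C@@H:7]1[C@@H](C(F)(F)F)[C@@H]2[N+](=O)[O-]`, C7 and C9 are the two bridgeheads, and each bears one hydrogen. Three bridges of two atoms join them. One is the cyclic ester link, with the carbonyl carbon C2 bonded to C7 and the ring oxygen O5 bonded to C9. The second is the alkene, with C3 bonded to C7, C4 bonded to C9, and a double bond between C3 and C4, each of which bears one hydrogen. The third is the pair of ring carbons that carry the trifluoromethyl and nitro groups, each with one hydrogen of its own. The nitro group is drawn with a positive nitrogen and a negative oxygen.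

What stands on the other side? There are two molecules. One is carbon dioxide, `O=[C:2]=[O:5]`, built from C2, O5 and the carbonyl oxygen on C2. The other is `O=[N+]([O-])[C@@H]1[CH:9]=[CH:4][CH:3]=[CH:7][C@H]1C(F)(F)F`, a ring of six carbons running through C7, C3, C4, C9 and the two substituted carbons.

Which bonds are gone, and which are new? C7-C2 breaks, and C9-O5 breaks. No pair of atoms is newly bonded. C7-C3 rises to a double bond, and C4-C9 rises to a double bond. C3-C4 drops to a single bond, which now links the two alkene units of the ring. O5-C2 rises to a double bond, which gives C2 two double bonds to oxygen.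

The two levels differ in how the energy is computed, not in the structures: the geometries are those of B3LYP-D3(BJ)/def2-SVP; all energies are electronic energies in the gas phase; each reaction energy is taken between the separate, relaxed molecules of the two sides.

The reaction energy of this step is -12.0 kcal/mol at B3LYP/def2-SVP, -5.8 kcal/mol at B3LYP-D3(BJ)/def2-SVP: a shift of +6.2 kcal/mol.

Over 384 counted steps of this class, the shift has its median at +6.2 kcal/mol; +5.5 kcal/mol to +7.2 kcal/mol holds eight of ten; this step is among those counted and lies inside that span.

With a further step of this class in hand, its reaction energy at B3LYP/def2-SVP plus 6.2 kcal/mol stands for the one at B3LYP-D3(BJ)/def2-SVP, with a margin of 1.0 kcal/mol, that span's farthest reach from its median; that margin is on the change of level alone.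

Worked on this step, -12.0 kcal/mol plus 6.2 kcal/mol makes -5.8 kcal/mol: the value at B3LYP-D3(BJ)/def2-SVP, to the tenth.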